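`N#CCC[C:8](CCC#N)=[O+:5][O-:4].C[OH:2]`

The bonds at stake are C8-O2, O4-H2 and O2-H2, and they are read from `N#CCC[C:8](CCC#N)=[O+:5][O-:4].C[OH:2]>>C[O:2][C:8](CCC#N)(CCC#N)[O:5][OH:4]`. The step drawn here, read from left to right, is a gas-phase addition of the O-H bond of a single water or alcohol molecule across a carbonyl oxide.

Of those three, C8-O2 and O4-H2 are new bonds in the product, and O2-H2 breaks. The carbonyl oxide is `N#CCCC(CCC#N)=[O+][O-]`, the alcohol is methanol, `CO`, and the product is `COC(CCC#N)(CCC#N)OO`.

Take the carbonyl oxide atom by atom. C8 is bonded to O5 by a drawn double bond and to two carbon chains, and it carries no hydrogen. The two chains are identical as drawn: each runs through two methylene groups and has a cyano group at its end, so a methylene group stands directly on C8 on each side. O5 carries the formal positive charge and is bonded to C8 and O4. O4 is the terminal oxygen of the unit; it carries the formal negative charge, and O5 is its one bonded partner.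

Methanol brings O2, which carries a methyl group and H2. In the product O2 is joined to C8 by the new bond, and the methyl group stands on C8 through O2 as a methoxy group. H2 has passed from O2 to O4, and O4-H2 forms the end of a hydroperoxy group made of O5, O4 and H2. C8-O5 drops to a single bond. The oxygen-oxygen bond between O5 and O4 stays in place as drawn, and the formal charges on O5 and O4 are gone: the product carries none.

C8 ends with four single bonds: to O2, to O5 and to the methylene groups of the two chains. The two chains are alike, so C8 is no stereocentre in the product. The reacting atoms are thus C8, O2, H2 and O4, with O5 beside them; the cyano groups and the methylene groups keep every bond they have as drawn.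

A bond's progress is the share made of its change in Wiberg bond order from end to end of the path; the energies, electronic, in the gas phase, at B3LYP-D3(BJ)/def2-SVP, count from the complex of the two partners. 6.8 kcal/mol is the barrier, -29.7 kcal/mol the reaction energy. The saddle point in numbers: C8-O2 2.06 Å (bond order 0.31), O4-H2 1.42 Å (bond order 0.30) and O2-H2 1.09 Å (bond order 0.58). On the mean the three forming and breaking bonds have come 27% of their way at the saddle point; the 79 steps of its class computed alike show a median of 27%, eight of ten between 20% and 32%: this step lies inside that span. Halved at the median of their reaction energies, -31.0 kcal/mol, these steps show a median of 23% at the saddle points of the more downhill half and of 29% in the other half: in this class the bonds have come less far at the saddle points of the more downhill steps; this step is of the less downhill half. Three classes, computed alike and ordered by their median reaction energies, each with that median and, behind it, the median of how far the bonds have come at its saddle points: 37 steps of the kind a 1,3-dipolar cycloaddition of a nitrile ylide to a nitrile: -58.2 kcal/mol, 23%; this step's own class, 79 steps: -31.0 kcal/mol, 27%; 51 steps of the kind a ring opening of an aziridine to an azomethine ylide: -1.2 kcal/mol, 58%. A next step of this step's class has 7 points to allow for around the class's median: eight of ten or more of its steps keep within that; less far the more downhill that next step is. At the more reliable ωB97M-V/def2-TZVP the median reaction energy for the ring opening of an aziridine to an azomethine ylide would be about +7 kcal/mol in place of -1.2 kcal/mol, so over half of the steps counted for it are uphill, not downhill.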